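Notes to self on this step, blind forecast first. What the forecaster could see: the two structures, which bonds change, the level, the medium and what was asked. What it could not see: any number from the calculation.

The step as drawn is `C[S:7]Cc1ccc(F)cc1.COC(=O)[CH2:4][Cl:5]>>COC(=O)[CH2:4][S@@+:7](C)Cc1ccc(F)cc1.[Cl-:5]`. The step drawn here, read from left to right, is a bimolecular alkylation of a sulfide by an alkyl halide to a sulfonium salt. Partner A is `C[S:7]Cc1ccc(F)cc1`, which bears S7, and partner B is `COC(=O)[CH2:4][Cl:5]`, which bears C4 and Cl5.

Reading the drawing: S7 carries a methyl group and a benzyl group with a fluorine para on the ring. C4 is a methylene carbon joined to the ester carbonyl and to Cl5. The bond S7-C4 forms and C4-Cl5 breaks. The left side has two neutral molecules. The right side has a cation with the positive charge on S7, plus a chloride anion. In that cation S7 holds three carbon substituents: the methyl group, the benzyl group and C4.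

The forecaster pictured S7 attacking C4 from the back side as Cl5 departs. The forecaster judged the sulfide a moderately good nucleophile. It thought the para-fluorine on the benzyl group would not help much. The forecaster reasoned that the adjacent carbonyl should activate C4 toward backside attack. It judged chloride a decent leaving group. It reasoned that neutral molecules going to ions should create charge, and that the medium should stabilise the transition state considerably. The forecaster inferred a single figure for the barrier from this pairing of a moderate nucleophile with an activated alkyl chloride.

For the geometry, the forecaster reasoned that S7-C4 should be noticeably stretched relative to the finished bond in the cation. It expected C4-Cl5 to be lengthened from its starting value. The forecaster assumed one value for each of these two lengths. Since the two extensions should be comparable, the forecaster judged the transition state central.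

Now the calculation. The level is M06-2X/def2-TZVP//B3LYP-D3(BJ)/ma-def2-SVP (with p functions on hydrogen) in a conductor-like polarizable continuum model of acetonitrile and the energies are given in electronic energy, unless something else is named; a barrier is counted from the separated molecules; the geometries were optimised in that medium too. The path holds a saddle point with a single imaginary frequency of 415i cm-1 and an angle S7-C4-Cl5 of 174° at the transition state. Along the path the bonds change in one stage.

The two changing bonds are the next stop. For the bond that breaks, the computed path has C4-Cl5 at 1.82 Å at the reactant end of the path and C4-Cl5 at 2.35 Å at the transition state. The forecast of 2.35 Å for C4-Cl5 was exactly right, which counts as a hit. For the bond that forms, the optimised structures have S7-C4 at 1.83 Å at the product end of the path and S7-C4 at 2.44 Å at the transition state. The forecast of 2.45 Å for S7-C4 was 0.01 Å too long, which counts as a hit.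

With the geometry in hand, on to the climb itself. Taking it apart at the saddle point, the 0.4 kcal/mol of electronic energy to distort partner A, the 26.9 kcal/mol of electronic energy to distort partner B and the electronic interaction energy of -17.7 kcal/mol between them add up to the barrier of 9.6 kcal/mol in electronic energy above the separated molecules at B3LYP-D3(BJ)/ma-def2-SVP (with p functions on hydrogen) in a conductor-like polarizable continuum model of acetonitrile.

The frontier orbitals of the two partners come next. The gap from the HOMO of partner A to the LUMO of partner B at B3LYP-D3(BJ)/ma-def2-SVP (with p functions on hydrogen), 5.8 eV, is smaller than the gap from the HOMO of partner B to the LUMO of partner A at B3LYP-D3(BJ)/ma-def2-SVP (with p functions on hydrogen), 7.3 eV.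

Now the continuum. Going from the gas phase to a conductor-like polarizable continuum model of acetonitrile at B3LYP-D3(BJ)/ma-def2-SVP (with p functions on hydrogen), both on the geometries optimised in a conductor-like polarizable continuum model of acetonitrile, in electronic energy, lowers the barrier, counted from the separated molecules, by 7.7 kcal/mol.

Then the height of the barrier across several functionals, on one set of structures. Keeping the structures of the saddle point and of the minima on both sides as B3LYP-D3(BJ)/ma-def2-SVP (with p functions on hydrogen) gave them, the barrier in electronic energy above the separated molecules in a conductor-like polarizable continuum model of acetonitrile is 9.6 kcal/mol at B3LYP-D3(BJ)/ma-def2-SVP (with p functions on hydrogen), 15.2 kcal/mol at PBE0-D3(BJ)/def2-TZVP, 19.4 kcal/mol at ωB97M-V/def2-TZVP, 20.2 kcal/mol at ωB97X-D/def2-TZVP and 19.7 kcal/mol at M06-2X/def2-TZVP. The blind forecast of 22.0 kcal/mol for the barrier in electronic energy above the separated molecules at M06-2X/def2-TZVP//B3LYP-D3(BJ)/ma-def2-SVP (with p functions on hydrogen) in a conductor-like polarizable continuum model of acetonitrile was 2.3 kcal/mol too high.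

For the step as a whole, the calculation has a 0.6 kcal/mol reaction energy in electronic energy between the separate, relaxed molecules of the two sides at M06-2X/def2-TZVP//B3LYP-D3(BJ)/ma-def2-SVP (with p functions on hydrogen) in a conductor-like polarizable continuum model of acetonitrile.

What remains is the electronic side of the saddle point. Bond orders are Wiberg bond orders in the IAO basis and charges are IAO charges, at B3LYP-D3(BJ)/ma-def2-SVP (with p functions on hydrogen). At the sulfur end stand 0.05 e on S7 at the reactant end of the path and 0.32 e on S7 at the transition state. At the methylene carbon stand -0.25 e on C4 at the reactant end of the path and -0.19 e on C4 at the transition state. At the chlorine end stand -0.13 e on Cl5 at the reactant end of the path and -0.59 e on Cl5 at the transition state. Per molecule, partner A has given up 0.40 e of charge at the transition state, and partner B has taken up 0.40 e of charge at the transition state.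

Last come the bonds themselves. The saddle point has S7-C4 with a bond order of 0.40 at the transition state and C4-Cl5 with a bond order of 0.43. S7-C4 has covered 41% of the way to its product bond order, and C4-Cl5 has covered 55% of the way to its product bond order. On average the two forming and breaking bonds stand at 48% of their change in bond order, with a synchronicity of 0.85 at the transition state. The blind forecast that the transition state would be central holds: the transition state is central.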